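In `C1CCC(/[CH:7]=[S+:9]/[O-:5])C1.CC(=O)[C:6]#[CH:8]>>CC(=O)[C:6]1=[CH:8][C@@H:7](C2CCCC2)[S:9][O:5]1`, the bonds to be made are C7-C8 and O5-C6, and no bond has to be broken outright. The step drawn here, read from left to right, is a 1,3-dipolar cycloaddition of a sulfine (a thiocarbonyl oxide) to an alkyne. This sulfine has two forms, and this step starts from the one with the larger group on carbon across from the oxygen; its barrier and reaction energy count from that form alone. The sulfine `[O-:5]/[S+:9]=[CH:7]/C1CCCC1` has its carbon, C7, doubly bonded to S9, and C7 also carries one hydrogen and a cyclopentyl group. S9 bears a positive formal charge, and O5, singly bonded to S9, bears a negative one. The alkyne `[CH:8]#[C:6]C(C)=O` is a methyl ketone: its triple bond joins C6, which carries the acetyl group, to the terminal carbon C8, which carries one hydrogen. The new bonds pair the sulfine carbon C7 with the terminal carbon C8, and the sulfine oxygen O5 with the acetyl-bearing carbon C6. C7-S9 drops to a single bond, and C8-C6 drops to a double bond. The product `CC(=O)[C:6]1=[CH:8][C@@H:7](C2CCCC2)[S:9][O:5]1` is a neutral five-membered ring of S9, O5, C6, C8 and C7, with formal charges on none of its atoms. In this ring C7 is a stereocentre, bonded to S9, C8, hydrogen and the cyclopentyl group. Every barrier here is an electronic energy at B3LYP-D3(BJ)/def2-SVP; as its zero a barrier has the separated molecules; a solvent model enters by single points alone, on the geometries optimised in the gas phase. This step has a barrier of 5.9 kcal/mol in the gas phase and one of 8.0 kcal/mol in a conductor-like polarizable continuum model of acetonitrile, and the shift is +2.1 kcal/mol. In the class as counted, 695 steps, this change of medium moves the barrier by +3.1 kcal/mol in the median; +1.5 kcal/mol to +4.2 kcal/mol covers eight of ten steps; this step, itself counted, lies within that span. If a further step of this class is in question, to get the barrier in the conductor-like model of acetonitrile, add 3.1 kcal/mol to the one in the gas phase; the margin on that is 1.6 kcal/mol, the farthest that the span runs from its median; the margin is as wide as the shift scatters in the class and says nothing of a model's accuracy; more than half of the median shift is margin here (1.6 kcal/mol of 3.1 kcal/mol): the direction carries to a further step, the size much less so. On the present step 5.9 kcal/mol plus 3.1 kcal/mol comes out at 9.0 kcal/mol; the calculation in the conductor-like model of acetonitrile gives 8.0 kcal/mol, and that leaves 1.0 kcal/mol, inside the margin; with nothing added the gap would be 2.1 kcal/mol. A basis as small as def2-SVP describes oxidised sulfur poorly. B3LYP-D3(BJ)/def2-SVP puts this step's gas-phase barrier too low: on the same geometries ωB97M-V/def2-TZVP gives 17.8 kcal/mol.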